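`C[S@@:2]([CH2:1][C:3](C1CCCC1)=[CH2:4])=[O:9]`

Five reacting atoms, S2, C1, C3, C4 and O9, form the ring in which the bonds change in `C[S@@:2]([CH2:1][C:3](C1CCCC1)=[CH2:4])=[O:9]>>C[S:2][O:9][CH2:4][C:3](C1CCCC1)=[CH2:1]`. In the reactant, S2 carries a methyl group and O9, and C1 links it to C3, which bears the cyclopentyl ring and the terminal methylene C4. The bond C1-S2 breaks and the new bond C4-O9 forms. C3-C1 rises to a double bond, while C4-C3 drops to a single bond. S2-O9 also drops to a single bond, and in the product O9 joins S2 to C4. The step drawn here, read from left to right, is a [2,3]-sigmatropic rearrangement of an allylic sulfoxide or selenoxide (the Mislow-Evans type).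

How high is the climb from the reactant to the saddle point, and what becomes of that height when the kind of energy, the level of theory or the medium changes? Energies are given in electronic energy at ωB97M-V/def2-TZVP//B3LYP-D3(BJ)/def2-SVP in the gas phase and a barrier is counted from the reactant at its lowest located minimum, unless something else is named. The starting value is a 28.1 kcal/mol barrier in electronic energy above the reactant at its lowest located minimum at ωB97M-V/def2-TZVP//B3LYP-D3(BJ)/def2-SVP in the gas phase.

Zero-point vibration brings a 27.0 kcal/mol barrier in electronic energy with zero-point energy above the reactant at its lowest located minimum at ωB97M-V/def2-TZVP//B3LYP-D3(BJ)/def2-SVP in the gas phase. Next comes a 26.8 kcal/mol barrier in enthalpy above the reactant at its lowest located minimum at ωB97M-V/def2-TZVP//B3LYP-D3(BJ)/def2-SVP in the gas phase. The next quantity is the one that enters a rate constant: the difference between the saddle point and the reactant at constant temperature and pressure, with thermal motion and the number of accessible states included. The saddle point stands at a 27.0 kcal/mol barrier in free energy (harmonic, 1 atm) above the reactant at its lowest located minimum at ωB97M-V/def2-TZVP//B3LYP-D3(BJ)/def2-SVP in the gas phase. A separate treatment of the low modes gives a 27.1 kcal/mol barrier in free energy (low modes after Grimme, 1 atm) above the reactant at its lowest located minimum at ωB97M-V/def2-TZVP//B3LYP-D3(BJ)/def2-SVP in the gas phase. The change of standard state then gives a 27.0 kcal/mol barrier in free energy (harmonic, 1 M) above the reactant at its lowest located minimum at ωB97M-V/def2-TZVP//B3LYP-D3(BJ)/def2-SVP in the gas phase. With both changes made, the calculation has a 27.1 kcal/mol barrier in free energy (low modes after Grimme, 1 M) above the reactant at its lowest located minimum at ωB97M-V/def2-TZVP//B3LYP-D3(BJ)/def2-SVP in the gas phase. The level of the geometries offers the same comparison. There, going from electronic energy to free energy (harmonic, 1 atm) at B3LYP-D3(BJ)/def2-SVP in the gas phase lowers the barrier, counted from the reactant at its lowest located minimum, by 1.1 kcal/mol. Likewise, going from electronic energy to free energy (low modes after Grimme, 1 atm) at B3LYP-D3(BJ)/def2-SVP in the gas phase moves the barrier, counted from the reactant at its lowest located minimum, by 1.0 kcal/mol: the two values count as about the same.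

How far does the electronic barrier move with the level of theory? On the geometries optimised at B3LYP-D3(BJ)/def2-SVP, the saddle point's and those of the minima on both sides, the barrier in electronic energy above the reactant at its lowest located minimum in the gas phase comes to 13.8 kcal/mol at B3LYP-D3(BJ)/def2-SVP, 16.7 kcal/mol at B3LYP/6-31G(d), 21.6 kcal/mol at B3LYP-D3(BJ)/def2-TZVP and 28.1 kcal/mol at ωB97M-V/def2-TZVP. Against the geometry's own level, from B3LYP-D3(BJ)/def2-SVP to B3LYP/6-31G(d)//B3LYP-D3(BJ)/def2-SVP the barrier, counted from the reactant at its lowest located minimum, rises by 2.9 kcal/mol; both barriers are in electronic energy in the gas phase. In the second comparison, from B3LYP-D3(BJ)/def2-SVP to B3LYP-D3(BJ)/def2-TZVP//B3LYP-D3(BJ)/def2-SVP the barrier, counted from the reactant at its lowest located minimum, rises by 7.8 kcal/mol; both barriers are in electronic energy in the gas phase.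

A continuum of solvent comes last. The barrier, counted from the reactant at its lowest located minimum, rises by 1.1 kcal/mol on the way from the gas phase into the SMD (solvation model based on density) continuum model of toluene, at B3LYP-D3(BJ)/def2-SVP, in electronic energy, and the barrier, counted from the reactant at its lowest located minimum, rises by 1.6 kcal/mol on the way from the gas phase into a conductor-like polarizable continuum model of toluene, at B3LYP-D3(BJ)/def2-SVP, in electronic energy. For the other solvent, the barrier, counted from the reactant at its lowest located minimum, rises by 2.1 kcal/mol on the way from the gas phase into the SMD (solvation model based on density) continuum model of acetonitrile, at B3LYP-D3(BJ)/def2-SVP, in electronic energy, and the barrier, counted from the reactant at its lowest located minimum, rises by 2.9 kcal/mol on the way from the gas phase into a conductor-like polarizable continuum model of acetonitrile, at B3LYP-D3(BJ)/def2-SVP, in electronic energy.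

Where does the step lead? The step has a 1.5 kcal/mol reaction energy in electronic energy between the minima at the two ends of the path at ωB97M-V/def2-TZVP//B3LYP-D3(BJ)/def2-SVP in the gas phase. It also has a -10.1 kcal/mol reaction energy in electronic energy between the minima at the two ends of the path at B3LYP-D3(BJ)/def2-SVP in the gas phase.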